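Starting from `C[C:6](=O)[C@:4]1(C)[CH:5]=[CH:7][C:8](F)=[CH:9]1`, to which ring neighbour of C4 does the acetyl group shift, and what barrier does each path have?

As drawn, the ring holds five carbons. C4 carries the methyl group and the acetyl group, whose carbonyl carbon is C6. The ring neighbours of C4 are C5 and C9, each with one hydrogen. Fluorine stands on C8, which is bonded to C7 and C9. C9 therefore lies next to the fluorine-bearing carbon, while C7 separates C5 from C8.

The fork has two branches. In the shift towards the group, drawn as `C[C:6](=O)[C@:4]1(C)[CH:5]=[CH:7][C:8](F)=[CH:9]1>>C[C:6](=O)[C@@H:9]1[C:4](C)=[CH:5][CH:7]=[C:8]1F`, C6-C9 forms and C6-C4 breaks. C4-C5 and C8-C7 rise to double bonds, while C7-C5 and C9-C8 drop to single bonds. In the shift to the remote carbon, drawn as `C[C:6](=O)[C@@:4]1(C)[CH:5]=[CH:7][C:8](F)=[CH:9]1>>C[C:6](=O)[C@@H:5]1[C:4](C)=[CH:9][C:8](F)=[CH:7]1`, C6-C5 forms and C6-C4 breaks. Here C4-C9 and C7-C8 rise to double bonds, while C5-C7 and C8-C9 drop to single bonds. Both paths break the same bond, and they part at the carbon that receives C6. The reactants drawn for the two paths are mirror images, but either enantiomer can take either path.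

The forecaster reasoned that the acetyl group would bridge as an electron-poor unit and that the three ring carbons not bonded to C6 would form an allyl-like fragment with some positive character. For a shift to C5, the fragment would be C7, C8 and C9, with the fluorine on its central carbon; there the fluorine would exert only inductive withdrawal, which should raise the barrier. For a shift to C9, the fragment would be C5, C7 and C8, with the fluorine on a terminal carbon; there its lone pair should stabilize the positive charge and partly offset the inductive pull. The forecaster expected that the shift towards the group would have the lower barrier, and it guessed a margin for the gap between the two paths.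

Unless something else is named, an energy here is an electronic energy at ωB97M-V/def2-TZVP on geometries from B3LYP-D3(BJ)/def2-SVP in the gas phase and a barrier is counted from the reactant at its lowest located minimum. The blind forecast that the shift towards the group path would have the lower barrier does not hold: the barrier in electronic energy above the reactant at its lowest located minimum at ωB97M-V/def2-TZVP//B3LYP-D3(BJ)/def2-SVP in the gas phase on the shift to the remote carbon path, 22.0 kcal/mol, is lower than that on the shift towards the group path, 24.0 kcal/mol. On the size of the separation, the blind forecast of 2.0 kcal/mol for the gap by which the shift towards the group path would lie below the other, both barriers taken in electronic energy above the reactant at its lowest located minimum at ωB97M-V/def2-TZVP//B3LYP-D3(BJ)/def2-SVP in the gas phase, came out 4.0 kcal/mol too large.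

In the calculation, the barrier in electronic energy above the reactant at its lowest located minimum at ωB97M-V/def2-TZVP//B3LYP-D3(BJ)/def2-SVP in the gas phase of the shift to the remote carbon path lies 2.0 kcal/mol below that of the shift towards the group path. For the fork as posed, the shift to the remote carbon path is favoured over the shift towards the group path, of the paths computed.

For the transition states, the bond orders are of Wiberg's kind, in the IAO basis and the charges are IAO charges, at B3LYP-D3(BJ)/def2-SVP. Their place on the path is common ground: the transition state is central in both paths. Set side by side, the two paths are about the same in the mean share of their change in bond order that the two forming and breaking bonds have made, the charge on C6, the charge on C4 and the synchronicity, all at the transition state. What differs is the carbon that receives C6, and the charges there are -0.20 e on C9 at the transition state of the shift towards the group path and -0.15 e on C5 at the transition state of the shift to the remote carbon path.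

The paths end in the dienes `C[C:6](=O)[C@@H:9]1[C:4](C)=[CH:5][CH:7]=[C:8]1F` and `C[C:6](=O)[C@H:5]1[CH:7]=[C:8](F)[CH:9]=[C:4]1C`, with C9 and C5 as their new saturated ring carbons. Turning to the energy of each product, the reaction energy in electronic energy between the reactant and the product, each at its lowest located minimum at ωB97M-V/def2-TZVP//B3LYP-D3(BJ)/def2-SVP in the gas phase on the shift to the remote carbon path, -2.7 kcal/mol, is lower than that on the shift towards the group path, -1.1 kcal/mol. For comparison, the barrier in electronic energy above the reactant at its lowest located minimum at B3LYP-D3(BJ)/def2-SVP in the gas phase on the shift to the remote carbon path, 19.3 kcal/mol, is lower than that on the shift towards the group path, 20.7 kcal/mol.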